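`Fc1ccc([N:8]=[N+:9]=[N-:7])cc1.O=[N+]([O-])[C:5]1=[CH:2]CCC1`

Two bonds have to be made in this case, N8-C2 and N7-C5, and nothing is drawn as broken outright. The reaction as drawn: `Fc1ccc([N:8]=[N+:9]=[N-:7])cc1.O=[N+]([O-])[C:5]1=[CH:2]CCC1>>O=[N+]([O-])[C@:5]12CCC[C@H:2]1[N:8](c1ccc(F)cc1)[N:9]=[N:7]2`. The step drawn here, read from left to right, is a 1,3-dipolar cycloaddition of an azide to an alkene.

The azide `[N-:7]=[N+:9]=[N:8]c1ccc(F)cc1` reacts through the two ends of its nitrogen chain. N8 carries the fluorophenyl ring, N7 is the terminal atom, and N9 stands between them. The alkene `O=[N+]([O-])[C:5]1=[CH:2]CCC1` offers the two ring carbons of its double bond: C5 carries the nitro group and C2 carries a hydrogen. In the drawing N8 joins C2 and N7 joins C5, so the nitrogen with the aryl ring ends up on the carbon with the hydrogen, and the terminal nitrogen on the carbon with the nitro group. C2-C5 and N8-N9 each drop to a single bond. The product `O=[N+]([O-])[C@:5]12CCC[C@H:2]1[N:8](c1ccc(F)cc1)[N:9]=[N:7]2` holds a new ring of five atoms, three nitrogens and two carbons, fused to the carbocycle of five atoms that the alkene brought along. C2 and C5 are the atoms that the two rings share.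

These drawings fix which atoms end up joined. The course of the path between the two structures is left to the calculation. For that path, what follows is electronic energy at B3LYP-D3(BJ)/def2-SVP in the gas phase, with each barrier counted from the complex of the two partners, wherever nothing else is named. By bond order is meant the Wiberg bond order in the IAO basis.

Where on the path does the transition state lie? The transition state is reached at 42% of the stretch of the path in which the bonds change. The atoms to look at there are N8 with C2 and N7 with C5: in the calculation, the point at 42% of the stretch of the path in which the bonds change has an electronic energy at B3LYP-D3(BJ)/def2-SVP in the gas phase of 17.0 kcal/mol above the complex of the two partners, with 2.11 Å for N8-C2 (bond order 0.34), 2.19 Å for N7-C5 (0.31). How high does that transition state stand? The calculation gives a 17.0 kcal/mol barrier at B3LYP-D3(BJ)/def2-SVP in the gas phase, in electronic energy, above the complex of the two partners. Beside it stands a 21.4 kcal/mol barrier at ωB97M-V/def2-TZVP//B3LYP-D3(BJ)/def2-SVP in the gas phase, in electronic energy, above the complex of the two partners.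

How far have the two forming bonds come by then? At the transition state the two forming bonds stand, on average, at 34% of their change in bond order; under 40% counts as early and over 60% as late, so it is early; the per cent of the stretch measures something else, the place on the way. Do N8-C2 and N7-C5 change together, or one after the other? Along the path N8-C2 and N7-C5 change together. Along the path the bonds change in one stage. Which of the two has come further at the transition state? N8-C2 and N7-C5 are about equally far along at the transition state. At what place on the path is each new bond half changed? N8-C2 is half changed at 54% of the stretch of the path in which the bonds change, and N7-C5 is half changed at 57% of that stretch.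

Turn now to N8-C2 and N7-C5 once more, each with its bond order: the point at 98% of the stretch of the path in which the bonds change has an electronic energy at B3LYP-D3(BJ)/def2-SVP in the gas phase of 14.4 kcal/mol below the complex of the two partners, with 1.57 Å for N8-C2 (bond order 0.89), 1.58 Å for N7-C5 (0.91). The path goes on beyond the point at 98% of that stretch: the energy there is still 8.5 kcal/mol above the minimum at the product end of the path. The path has a -22.9 kcal/mol reaction energy at B3LYP-D3(BJ)/def2-SVP in the gas phase, in electronic energy, between the minima at the two ends of the path.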